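I begin with what the forecaster has in front of it: the drawn step, `COC(=O)CC[S:9]C.C1CC1[CH2:8][Br:4]>>COC(=O)CC[S@+:9](C)[CH2:8]C1CC1.[Br-:4]`. It has the structures. It has no number from the calculation, no length and no energy.

The step drawn here, read from left to right, is a bimolecular alkylation of a sulfide by an alkyl halide to a sulfonium salt.

Partner A is `COC(=O)CC[S:9]C`, which bears S9, and partner B is `[Br:4][CH2:8]C1CC1`, which bears Br4 and C8.

I read the drawing carefully. S9 carries a methyl group and a two-carbon chain that ends in the ester group. Partner B holds a three-membered ring. C8 is the methylene on that ring, and it bears Br4. S9-C8 forms and C8-Br4 breaks. S9 ends up with three carbons on it: the methyl, the chain and C8. It carries a formal positive charge on the right of the arrow, and Br4 leaves as an anion. Two neutral molecules become two ions.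

Now the forecast. The forecaster pictured S9 attacking C8 from the back and driving out Br4. The forecaster judged sulfur and bromide a well matched soft pair for one concerted displacement. The forecaster thought the ring would help C8 a little. The ester group should weaken S9 only mildly across its two saturated carbons. The forecaster argued that the surrounding medium would ease the separation of charge. It guessed one figure for the barrier above the complex of the partners. C8-Br4 should be stretched past its normal value, and S9-C8 should still sit beyond its final length. The forecaster expected the two lengths to be equal. It concluded that the transition state would be central.

I turn to the calculation and take the path itself. The path runs in one stage. Its saddle point shows a single imaginary frequency of 232i cm-1 and an angle S9-C8-Br4 of 154° at the transition state.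

Lengths are my next stop, and I have C8-Br4 measuring 2.01 Å at the reactant end of the path. Then comes C8-Br4 measuring 2.67 Å at the transition state. The forecast of 2.45 Å for C8-Br4 came out 0.22 Å too short.

I move to the sulfur side, which offers S9-C8 measuring 1.84 Å at the product end of the path. Back along the path stands S9-C8 measuring 2.66 Å at the transition state. The forecast of 2.45 Å for S9-C8 came out 0.21 Å too short.

Now I need energies. The level is PBE0-D3(BJ)/def2-TZVP//B3LYP-D3(BJ)/ma-def2-SVP (with p functions on hydrogen) in a conductor-like polarizable continuum model of acetonitrile and the energies are given in electronic energy, unless something else is named; a barrier is counted from the complex of the two partners; the geometries were optimised in that medium too.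

I check the orbitals across the partners. The gap from the HOMO of partner A to the LUMO of partner B at B3LYP-D3(BJ)/ma-def2-SVP (with p functions on hydrogen), 5.7 eV, is smaller than the gap from the HOMO of partner B to the LUMO of partner A at B3LYP-D3(BJ)/ma-def2-SVP (with p functions on hydrogen), 7.3 eV.

I split the climb into its parts. The 0.2 kcal/mol of electronic energy to distort partner A, the 17.3 kcal/mol of electronic energy to distort partner B and the electronic interaction energy of -8.9 kcal/mol between them add up to the barrier of 8.6 kcal/mol in electronic energy above the separated molecules at B3LYP-D3(BJ)/ma-def2-SVP (with p functions on hydrogen) in a conductor-like polarizable continuum model of acetonitrile.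

I look at the two ends of the step. They differ by a -10.5 kcal/mol reaction energy in electronic energy between the minima at the two ends of the path at PBE0-D3(BJ)/def2-TZVP//B3LYP-D3(BJ)/ma-def2-SVP (with p functions on hydrogen) in a conductor-like polarizable continuum model of acetonitrile.

I commit to the figure for the climb itself. The step has a barrier of 16.7 kcal/mol in electronic energy above the complex of the two partners at PBE0-D3(BJ)/def2-TZVP//B3LYP-D3(BJ)/ma-def2-SVP (with p functions on hydrogen) in a conductor-like polarizable continuum model of acetonitrile. The blind forecast of 22.0 kcal/mol for the barrier in electronic energy above the complex of the two partners at PBE0-D3(BJ)/def2-TZVP//B3LYP-D3(BJ)/ma-def2-SVP (with p functions on hydrogen) in a conductor-like polarizable continuum model of acetonitrile came out 5.3 kcal/mol too high.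

What remains is the electronic look of the saddle point. Bond orders are Wiberg bond orders in the IAO basis and charges are IAO charges, at B3LYP-D3(BJ)/ma-def2-SVP (with p functions on hydrogen).

I pair Br4 with a charge of -0.17 e at the reactant end of the path with Br4 with a charge of -0.72 e at the transition state. For the sulfur I pair S9 with a charge of 0.04 e at the reactant end of the path with S9 with a charge of 0.20 e at the transition state.

Then the bonds themselves. I read S9-C8 with a bond order of 0.28 and C8-Br4 with a bond order of 0.35. S9-C8 has covered 29% of the way to its product bond order. C8-Br4 has covered 63% of the way to its product bond order. On average the two forming and breaking bonds stand at 46% of their change in bond order, with a synchronicity of 0.63 at the transition state.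

On the position of the saddle point along the path, the blind forecast that the transition state would be central holds: the saddle point is central.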